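The bonds to be made and broken in `C[CH2:3][O:1][C@@H:7](C)[O:6]N>>C[CH:7]=[O:1].C[CH2:3][O:6]N` are three: C3-O6 forms, and C3-O1 and C7-O6 break. The steps of its class are taken from two public data sets and computed anew: those in which the same pattern of bonds between the same elements forms, breaks and changes in order.

The step starts from one molecule, `C[CH2:3][O:1][C@@H:7](C)[O:6]N`, and there is no second partner. Its chain runs from an ethyl group through O1 to C7, and on through O6 to an amino nitrogen. C3 is the methylene carbon of that ethyl group: it bears two hydrogens and a methyl group, and its fourth bond goes to O1. C7 is the stereocentre of the molecule. It carries one hydrogen, one methyl group and the two oxygens O1 and O6. O1 has C3 and C7 as its two neighbours, and O6 has C7 and the nitrogen. The nitrogen bears two hydrogens, and its bond to O6 stands on neither side of the list of changes. No bond to hydrogen is on that list either. No atom in the reactant or in the products carries a formal charge, and none of the three drawn species holds a ring.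

One molecule gives two. In `C[CH:7]=[O:1]`, acetaldehyde, C7-O1 rises to a double bond, and C7 is no longer a stereocentre. In `C[CH2:3][O:6]N`, the new C3-O6 bond puts the ethyl group on the oxygen that bears the amino nitrogen. At the saddle point the reacting atoms form a ring of four atoms: C3, O1, C7 and O6.

Geometries from B3LYP-D3(BJ)/def2-SVP; on them electronic energies in the gas phase, barriers from the minimum at the reactant end of the path. The barrier of this step: 66.7 kcal/mol at B3LYP/def2-SVP; 65.5 kcal/mol at B3LYP-D3(BJ)/def2-SVP; the move, -1.2 kcal/mol. That move has a median of -0.7 kcal/mol in its class (112 steps computed alike) and runs from -1.5 kcal/mol to -0.1 kcal/mol in eight of ten: this step lies inside that span. Add the class's median to a barrier at B3LYP/def2-SVP: in eight of ten or more of these steps the sum lay within 0.8 kcal/mol of the barrier at B3LYP-D3(BJ)/def2-SVP; on a next step of the class allow for as much. For this step the sum is 66.0 kcal/mol and the barrier at B3LYP-D3(BJ)/def2-SVP 65.5 kcal/mol: 0.5 kcal/mol apart, within the allowance; with nothing added the two barriers lie 1.2 kcal/mol apart; this step is itself among the 112 steps counted.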